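`O=[C:5]=[CH:8]Cl.CCO[CH:3]=[CH2:6]`

The bonds to be made and those to be given up, between the labelled atoms C8, C6, C5 and C3, are read from the drawn step `O=[C:5]=[CH:8]Cl.CCO[CH:3]=[CH2:6]>>CCO[C@@H:3]1[C:5](=O)[C@@H:8](Cl)[CH2:6]1`. As drawn, from left to right, this step is a [2+2] cycloaddition of a ketene with an alkene to a cyclobutanone. The left side holds two molecules. One is chloroketene, a cumulated chain of oxygen, C5 and C8, with C8 carrying one hydrogen and the chlorine. The other is ethyl vinyl ether, with the ethoxy group and one hydrogen on C3 and a methylene end at C6. The right side holds one molecule, whose carbocycle has four members. C8-C6 forms, and C5-C3 forms. C8-C5 drops to a single bond, and C3-C6 drops to a single bond. C5 is now a carbonyl carbon bonded to both C3 and C8, and C6 is bonded to those same two atoms. C3 and C8 are drawn as stereocentres. Both levels are run on one set of geometries, from B3LYP-D3(BJ)/def2-SVP; reaction energies are differences between the separate, relaxed molecules of the two sides; electronic energies in the gas phase are used throughout. This step's reaction energy reads -23.3 kcal/mol at B3LYP/def2-SVP and -28.8 kcal/mol at B3LYP-D3(BJ)/def2-SVP: a shift of -5.5 kcal/mol. Within the class, over 85 counted steps, the same change of level shifts the reaction energy by -6.2 kcal/mol in the median, by -7.5 kcal/mol to -5.0 kcal/mol in eight of ten; among those counted, this step lies inside that span. For a further step in this class, take 6.2 kcal/mol off the value at B3LYP/def2-SVP, and the result estimates its reaction energy at B3LYP-D3(BJ)/def2-SVP, with a margin of 1.3 kcal/mol, as far as that span reaches from the median; it is the shift's spread that the margin measures: how near either level comes to the true value is another matter. For this step the rule yields -23.3 kcal/mol less 6.2 kcal/mol, that is -29.5 kcal/mol; the value computed at B3LYP-D3(BJ)/def2-SVP is -28.8 kcal/mol, a gap of 0.7 kcal/mol, inside the margin.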